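What could the forecaster see? It could see the two structures, the bonds that change, the level and the medium. It could see no number of the calculation. I start where it started, with the drawing: `C[O:4][CH:1](C)/[N:7]=[CH:3]\C>>C[O:4][CH:3](C)/[N:7]=[CH:1]/C`.

I read the drawing slowly. In the reactant, O4 carries a methyl group and sits on C1. C1 also carries a methyl group and a hydrogen, and it is joined to N7. N7 is double-bonded to C3, which carries a methyl group and a hydrogen. In the product, O4 sits on C3. So C1-O4 breaks and C3-O4 forms. C3-N7 drops to a single bond. C1-N7 rises to a double bond. Four atoms take part: C1, O4, C3 and N7. At the transition state they form a ring of four atoms. I commit to that reading and move on.

Now the forecast, in order. The forecaster pictured O4 bridging C1 and C3 in that ring. It reasoned that a lone pair on oxygen would feed the new bond while the old one loosened. It pictured a negatively charged oxygen in tight contact with a cationic fragment. The forecaster expected that separation of charge to be costly with no solvent to stabilize it. It guessed a figure for the barrier from that cost.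

Then the shape. The forecaster reasoned that the two ends were twins that differed only in the geometry about the double bond. It expected a reaction close to thermoneutral and a central transition state. It reasoned that each reacting carbon carried one methyl group and that neither side was favoured. O4 should sit roughly symmetrically between C1 and C3. Each partial bond should be stretched beyond a normal single bond and stop short of separation. It guessed C1-O4 to be very slightly shorter than C3-O4.

Now I turn to the calculation, and I fix the terms. Unless something else is named, an energy here is an electronic energy at M06-2X/def2-TZVP on geometries from B3LYP-D3(BJ)/def2-SVP in the gas phase, and a barrier is counted from the minimum at the reactant end of the path. How high is the climb? The calculation gives a barrier of 65.1 kcal/mol in electronic energy above the minimum at the reactant end of the path at M06-2X/def2-TZVP//B3LYP-D3(BJ)/def2-SVP in the gas phase. The blind forecast of 36.0 kcal/mol for the barrier in electronic energy above the minimum at the reactant end of the path at M06-2X/def2-TZVP//B3LYP-D3(BJ)/def2-SVP in the gas phase was 29.1 kcal/mol too low. Next comes a reaction energy of -5.2 kcal/mol in electronic energy between the minima at the two ends of the path at M06-2X/def2-TZVP//B3LYP-D3(BJ)/def2-SVP in the gas phase. At this level and between these minima, the reaction runs further downhill than the forecaster's guess of close to thermoneutral. The path has a single stage.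

I take the breaking bond now. The path starts with C1-O4 at 1.42 Å at the reactant end of the path. The optimised structure has C1-O4 at 1.99 Å at the transition state. The forecast of 1.95 Å for C1-O4 was 0.04 Å too short, which counts as a hit.

On to the forming bond. The path ends with C3-O4 at 1.42 Å at the product end of the path. The optimised structure has C3-O4 at 2.03 Å at the transition state. The forecast of 1.98 Å for C3-O4 was 0.05 Å too short, which counts as a hit. I set the two side by side: C1-O4 at the transition state, 1.99 Å, is shorter than C3-O4, 2.03 Å.

Lengths alone leave me short of the bonding, so I go to the electrons. Bond orders are Wiberg bond orders in the IAO basis and charges are IAO charges, at B3LYP-D3(BJ)/def2-SVP. Around O4 I find a bond order of 0.44 for C1-O4 at the transition state and a bond order of 0.41 for C3-O4. Around N7 I find a bond order of 1.39 for C3-N7 and a bond order of 1.37 for C1-N7.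

The charges come next, atom by atom. O4 starts as O4 with a charge of -0.40 e at the reactant end of the path and appears as O4 with a charge of -0.48 e at the transition state. For the carbon that takes up the oxygen, I have C3 with a charge of 0.06 e at the reactant end of the path and C3 with a charge of 0.19 e at the transition state. For the carbon that gives it up, I have C1 with a charge of 0.19 e at the reactant end of the path and C1 with a charge of 0.19 e at the transition state.

One question remains. How far has each bond come? C1-O4 has covered 54% of the way to its product bond order. C3-O4 has covered 43% of the way to its product bond order. On average the two forming and breaking bonds stand at 48% of their change in bond order. The same bonds give a synchronicity of 0.89 at the transition state. The blind forecast that the transition state would be central holds: the transition state is central.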